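`Cl[C:3]1=[CH:6]C[CH:4]=[CH:1]1.O=C[C:9](F)=[CH2:2]`

Question: in the step drawn here, which bonds change between which atoms, and how high is its barrier in each of two calculations on the same geometries?

A chlorine atom sits on C3, and a fluorine atom and an aldehyde group sit on C9, in the reaction as drawn: `Cl[C:3]1=[CH:6]C[CH:4]=[CH:1]1.O=C[C:9](F)=[CH2:2]>>O=C[C@@:9]1(F)[C@H:6]2C[C@H:4]([CH:1]=[C:3]2Cl)[CH2:2]1`. The step drawn here, read from left to right, is a Diels-Alder reaction.

The diene is the chlorinated cyclopentadiene `Cl[C:3]1=[CH:6]C[CH:4]=[CH:1]1`. Its diene unit runs C6, C3, C1, C4. The two ends, C6 and C4, each carry one hydrogen and are each bonded to the ring methylene carbon. The inner atoms are C3, with the chlorine, and C1, with one hydrogen. The second molecule is the aldehyde `[CH2:2]=[C:9](F)C=O`, whose alkene carbons are C9 and C2. C9 carries the fluorine and the aldehyde group, and C2 is a methylene end with two hydrogens.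

The new bond C6-C9 forms between the diene end beside the chlorine-bearing carbon and the fluorinated carbon. The new bond C4-C2 forms between the other diene end and the methylene end. C6-C3 drops to a single bond, C1-C4 drops to a single bond, and C9-C2 drops to a single bond. C3-C1 rises to a double bond.

The product `O=C[C@:9]1(F)[CH2:2][C@H:4]2[CH:1]=[C:3](Cl)[C@@H:6]1C2` holds a new ring of six carbons, bridged across C6 and C4 by the ring methylene carbon of the diene. C9 is now a ring carbon bearing the fluorine and the aldehyde group, and the chlorine remains on C3, now an alkene carbon. At the transition state the reacting atoms form a ring of six atoms, and the shape is exo, with the aldehyde's carbonyl group s-cis to the reacting C9-C2 double bond.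

Barriers from the separated molecules, in electronic energy, in the gas phase, on geometries optimised at B3LYP-D3(BJ)/def2-SVP. From B3LYP-D3(BJ)/def2-SVP to B3LYP-D3(BJ)/def2-TZVP this step's barrier goes from 5.5 kcal/mol to 9.8 kcal/mol: by +4.3 kcal/mol. Eight of ten of the 3,831 steps of its class computed alike show a move between +3.3 kcal/mol and +5.1 kcal/mol, with a median of +4.1 kcal/mol: this step lies inside that span. For a next step of this class computed alike: add the class's median to the barrier at B3LYP-D3(BJ)/def2-SVP and allow for 1.0 kcal/mol: so near the sum came to the barrier at B3LYP-D3(BJ)/def2-TZVP in eight of ten or more of these steps. Held against this step: the sum, 9.6 kcal/mol, lies 0.2 kcal/mol from the barrier at B3LYP-D3(BJ)/def2-TZVP, 9.8 kcal/mol: inside the allowance.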